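At the reactant end of the path, before any bond has started to change, there is a single molecule, `COC(OC)c1ccc(C2=CC(=O)C(=O)O2)cc1`. With the reacting atoms labelled, the reaction as drawn is `COC(OC)c1ccc([C:5]2=[CH:8][C:2](=[O:9])[C:3](=[O:6])[O:10]2)cc1>>COC(OC)c1ccc([C:5]([CH:8]=[C:2]=[O:9])=[O:10])cc1.[C-:3]#[O+:6]`. As drawn, from left to right, this step is a loss of carbon monoxide from a furan-2,3-dione to an alpha-oxoketene.

The starting structure rewards a careful reading, atom by atom. Its ring holds five atoms: O10, C3, C2, C8 and C5. C3 carries O6 as a carbonyl oxygen outside the ring and is bonded to the ring oxygen O10, which makes C3 the carbonyl carbon of a cyclic ester group. C2 is a ketone carbon bearing O9, and it stands directly beside C3, so the two carbonyl groups are adjacent. C8 bears a hydrogen and is joined to C5 by a double bond. C5 is bonded to O10 and C8, and its third substituent is a benzene ring. Para to C5 on that benzene ring stands a dimethoxymethyl group, a carbon bearing two methoxy groups and a hydrogen. The benzene ring and its dimethoxymethyl group appear unchanged on both sides of the arrow.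

Two bonds break: O10-C3 and C3-C2. Both belong to C3, so C3 departs from the ring with O6 still attached, as carbon monoxide, `[C-:3]#[O+:6]`. No pair of atoms that stands unbonded in the reactant becomes bonded in the products. The remaining changes are changes of bond order. C3-O6 rises to a triple bond. O10-C5 rises to a double bond, and O10 thereby becomes a ketone oxygen on C5. C8-C5 drops to a single bond. C2-C8 rises to a double bond. C2-O9 is drawn as a double bond on both sides of the arrow.

The other product, `COC(OC)c1ccc([C:5](=[O:10])[CH:8]=[C:2]=[O:9])cc1`, is therefore an open chain. C5 bears the benzene ring and O10, C8 bears its hydrogen, and C2 bears O9 at the end of the chain, as the ketene carbon.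

A bond's progress is the share made of its change in Wiberg bond order from end to end of the path; the energies, electronic, in the gas phase, at B3LYP-D3(BJ)/def2-SVP, count from the minimum at the reactant end of the path. 28.7 kcal/mol is the barrier, +19.6 kcal/mol the reaction energy. The saddle point has O10-C3 at 2.07 Å (bond order 0.25) and C3-C2 at 2.09 Å (bond order 0.35). The 158 steps of its class, computed alike, have a median of 69% for how far the two breaking bonds have come at the saddle point, and eight of ten lie between 65% and 74%; here it is 68% on the mean: this step lies inside that span. Up to a reaction energy of +18.8 kcal/mol, their median, these steps make up the less uphill half, with saddle points at a median of 67%; the other half at 72%: in this class the bonds have come less far at the saddle points of the less uphill steps; this step is of the more uphill half. Three classes computed alike, in the order of their median reaction energies, each with that median and with the median of how far the bonds have come at its saddle points: an allylboration of an aldehyde, 67 steps: -36.4 kcal/mol, 38%; a 6 pi electrocyclic ring closure, 174 steps: -22.7 kcal/mol, 40%; this step's class, 158 steps: +18.8 kcal/mol, 69%. In 78 of every 100 steps of this step's class the bond that stands in O10-C3's place is further along at the saddle point than the one in C3-C2's, in 0 the other way round; in 22 the two are level or no call can be made; in this step O10-C3 is the further along. On a next step of this step's class allow for 5 points to either side of the class's median: eight of ten or more of its steps lie within that; less far the less uphill that next step is.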